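A four-carbon diene and an alkyne with two cyano groups: the forecaster thought at once of a ring closure in a single event. I retrace that reasoning before I look at any number.

The structures come first. The whole change reads `C1CC1[C:1]([CH:4]=[CH2:9])=[CH2:2].N#C[C:7]#[C:3]C#N>>N#C[C:7]1=[C:3](C#N)[CH2:2][C:1](C2CC2)=[CH:4][CH2:9]1`. Partner A is `[CH2:9]=[CH:4][C:1](=[CH2:2])C1CC1`, which bears C1, C2, C4 and C9, and partner B is `N#C[C:7]#[C:3]C#N`, which bears C3 and C7. The chain of partner A runs from C2 through C1 and C4 to C9. A cyclopropyl ring sits on C1. Each alkyne carbon of partner B carries one cyano group. C2-C3 forms and C9-C7 forms. That closes a six-membered ring in the product.

Now the forecaster's line of thought. The forecaster reasoned that the two cyano groups would pull electron density out of the triple bond. It thought that the cyclopropyl group would act as a mild donor toward the diene. The forecaster judged this pairing to be the favourable one, so it expected a barrier below that of an alkyne lacking such groups.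

On the lengths, the forecaster argued that the symmetric alkyne should give no bias to either new bond. It reasoned that donation from the cyclopropyl group would weigh on the terminus next to C1 more than on the remote terminus. C2-C3 was therefore expected to be the shorter of the two contacts at the saddle point, and the gap between them was expected to stay small.

On the look of the saddle point, the forecaster reasoned that two sigma bonds and a ring made from an alkyne should release a great deal of energy. It concluded that the transition state would come early.

That is all I take along. Now I go through the calculation, one item at a time.

I start with geometry. The reacting atoms form a ring of six atoms at the saddle point, and the path runs in one stage. The motion across the top has a single imaginary frequency of 357i cm-1. I take the bond beside the cyclopropyl-bearing carbon. The optimised saddle point has C2-C3 at 2.22 Å at the transition state. The forecast of 2.21 Å for C2-C3 is 0.01 Å shorter than the calculated value and counts as a hit. Next the remote end of the chain. There I find C9-C7 at 2.46 Å. On this second contact, the forecast of 2.29 Å for C9-C7 is 0.17 Å shorter than the calculated value.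

Then the energy. A convention is needed here: barriers are counted from the separated molecules; unless something else is named they are given in electronic energy, in the gas phase, at ωB97M-V/def2-TZVP//B3LYP-D3(BJ)/def2-SVP. I want the spread over the methods in view, with the reference value at the end of the row: on the geometries optimised at B3LYP-D3(BJ)/def2-SVP, the saddle point's and those of the minima on both sides, the barrier in electronic energy above the separated molecules in the gas phase comes to 8.8 kcal/mol at B3LYP-D3(BJ)/def2-SVP, 15.9 kcal/mol at B3LYP/6-31G(d), 7.1 kcal/mol at B3LYP-D3(BJ)/6-31G(d), 14.6 kcal/mol at ωB97X-D/def2-TZVP and 13.9 kcal/mol at ωB97M-V/def2-TZVP. As for the height, the blind forecast of 14.5 kcal/mol for the barrier in electronic energy above the separated molecules at ωB97M-V/def2-TZVP//B3LYP-D3(BJ)/def2-SVP in the gas phase lies 0.6 kcal/mol over the calculated value and counts as a hit.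

What does the climb consist of? In the computed split, the 14.1 kcal/mol of electronic energy to distort partner A, the 13.8 kcal/mol of electronic energy to distort partner B and the electronic interaction energy of -19.1 kcal/mol between them add up to the barrier of 8.8 kcal/mol in electronic energy above the separated molecules at B3LYP-D3(BJ)/def2-SVP in the gas phase. The other side of the hill is a -72.6 kcal/mol reaction energy in electronic energy between the separate, relaxed molecules of the two sides at ωB97M-V/def2-TZVP//B3LYP-D3(BJ)/def2-SVP in the gas phase.

The remaining question is how far the bonding has come at the top. One more convention: charges are IAO charges and bond orders are Wiberg bond orders in the IAO basis, at B3LYP-D3(BJ)/def2-SVP. Charge has moved between the partners, since partner A has given up 0.25 e of charge at the transition state. For the new bonds, C2-C3 stands at 30% of its change in bond order at the transition state, and C9-C7 stands at 20% of its change in bond order. Across both, the two forming bonds have made 25% of their change in bond order on average. Where the saddle point lies on the path: the blind forecast that the transition state would be early holds: this is an early transition state.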